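On seeing `O=C1CC[N+:7](=[CH2:1])[N-:4]1.CC(C)[C:3]#[C:2]C>>CC(C)[C:3]1=[C:2](C)[N:4]2C(=O)CC[N:7]2[CH2:1]1`, the forecaster thought that the dipole running from C1 through N7 to N4 would be the reactive part. As drawn, from left to right, this step is a 1,3-dipolar cycloaddition of an azomethine imine to an alkyne. Partner A is `[CH2:1]=[N+:7]1CCC(=O)[N-:4]1`, which bears C1, N4 and N7, and partner B is `C[C:2]#[C:3]C(C)C`, which bears C2 and C3. Partner A is drawn with a five-membered ring. N4 sits in that ring between the carbonyl carbon and N7, and C1 is the methylene end on N7. The drawing puts a formal positive charge on N7 and a formal negative charge on N4. Partner B is an internal alkyne, with an isopropyl group on C3 and a methyl group on C2. C1-C3 and N4-C2 are the new bonds, C1-N7 drops to a single bond, and the triple bond C3-C2 is drawn as a double bond in the product. The product is drawn with two fused five-membered rings.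

The forecaster reasoned that an alkyne with only alkyl groups would give a modest frontier-orbital match. The isopropyl group on C3 was expected to hinder the approach to C1. The internal position of the triple bond should push the barrier up a little as well. The preorganized cyclic dipole should help. The forecaster weighed these effects to guess a barrier. For the geometry, the forecaster reasoned that C1 would be the softer, better-overlapping end, so C1-C3 should be the more developed bond. It reasoned that N4 would hold most of the charge and that N4-C2 would be the less developed bond. A separate length was guessed for each. The forecaster argued that replacing a triple bond and a separated charge pair by two strong sigma bonds would be strongly exothermic, so the transition state should lie early.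

Now the calculation. For all that comes next, here the level is ωB97M-V/def2-TZVP//B3LYP-D3(BJ)/def2-SVP in the gas phase, energies are told in electronic energy and a barrier is measured from the separated molecules, save where something else is named. The frontier orbitals of partner A appear with the HOMO of partner A at -6.2 eV at B3LYP-D3(BJ)/def2-SVP and the LUMO of partner A at -1.7 eV at B3LYP-D3(BJ)/def2-SVP. Partner B has the HOMO of partner B at -6.8 eV at B3LYP-D3(BJ)/def2-SVP and the LUMO of partner B at 1.2 eV at B3LYP-D3(BJ)/def2-SVP. The gap from the HOMO of partner A to the LUMO of partner B at B3LYP-D3(BJ)/def2-SVP, 7.4 eV, is larger than the gap from the HOMO of partner B to the LUMO of partner A at B3LYP-D3(BJ)/def2-SVP, 5.1 eV. The two molecules meet at a saddle point with a single imaginary frequency of 338i cm-1. Its height comes to a barrier of 10.4 kcal/mol above the separated molecules, in electronic energy at ωB97M-V/def2-TZVP//B3LYP-D3(BJ)/def2-SVP in the gas phase. The blind forecast of 20.0 kcal/mol for the barrier in electronic energy above the separated molecules at ωB97M-V/def2-TZVP//B3LYP-D3(BJ)/def2-SVP in the gas phase proved 9.6 kcal/mol too high.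

The geometry of this saddle point comes next. The optimised structure has C1-C3 measuring 2.14 Å at the transition state. The forecast of 2.20 Å for C1-C3 proved 0.06 Å too long, which counts as a hit. The other new bond appears with N4-C2 measuring 2.39 Å. The forecast of 2.50 Å for N4-C2 proved 0.11 Å too long, which counts as a hit. The path ends in the bicycle with C1-C3 measuring 1.52 Å at the product end of the path and N4-C2 measuring 1.40 Å. The step as a whole carries a reaction energy of -58.1 kcal/mol between the separate, relaxed molecules of the two sides, in electronic energy at ωB97M-V/def2-TZVP//B3LYP-D3(BJ)/def2-SVP in the gas phase. Along the path the bonds change in one stage.

How far have the bonds come at the saddle point? For this question, the bond orders are of Wiberg's kind, in the IAO basis and the charges are IAO charges, at B3LYP-D3(BJ)/def2-SVP. The new bonds stand at a C1-C3 bond order of 0.36 at the transition state and an N4-C2 bond order of 0.21. Beside them come a C1-N7 bond order of 1.39 and a C3-C2 bond order of 2.43. In terms of progress, C1-C3 has made 36% of its change in bond order, and N4-C2 has made 20% of its change in bond order. Across both bonds, the two forming bonds have made 28% of their change in bond order on average. The motion over the saddle point is shared out as well: C1-C3 makes up 74% of the stretching of the two forming bonds in the imaginary mode, and N4-C2 makes up 26% of the stretching of the two forming bonds in the imaginary mode. Charge passes between the molecules too: partner A has taken up 0.03 e of charge at the transition state, and partner B has given up 0.03 e of charge at the transition state. The position of the transition state along the path remains. The blind forecast that the transition state would be early holds: the transition state is early.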